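`C[C:5]1(C)[CH:3]=[C:4](c2cc(F)cc(F)c2)[CH:7]=[CH:1][S:6]1>>C[C:5](C)=[CH:3]/[C:4](c1cc(F)cc(F)c1)=[CH:7]\[CH:1]=[S:6]`

`CC(C)O[C:4]1=[CH:3][C:5](C)(C)[S:6][CH:1]=[CH:7]1>>CC(C)O/[C:4]([CH:3]=[C:5](C)C)=[CH:7]/[CH:1]=[S:6]`

The pair shown is made of two reactions of a single class: from left to right as drawn, a six-electron ring opening of a 2H-thiopyran, in which the bond from sulfur to the saturated ring carbon breaks, to an open-chain thiocarbonyl compound with a cis middle double bond each time.

The single change between the two reactions is the group on C4: a 3,5-difluorophenyl group, bonded through a ring carbon, in the 3,5-difluorophenyl member, and an isopropoxy group, bonded through its oxygen, in the isopropoxy member. Each left-hand side is a six-membered ring of one sulfur atom and five carbon atoms. In ring order, S6 is bonded to C5, which bears two methyl groups; C5 to C3; C3 by a double bond to C4; C4 to C7; C7 by a double bond to C1; and C1 to S6. Each right-hand side is an open chain of those six atoms, with S6 at one end and C5, still bearing its two methyl groups, at the other. In both reactions S6-C5 breaks. C5-C3, C4-C7 and S6-C1 each rise to a double bond, and C3-C4 and C7-C1 each drop to a single bond. On each side the changed group sits directly on C4, an atom whose bonds to C3 and C7 both change. That atom lies two bonds from C5 and three bonds from S6, the two atoms of the bond that breaks.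

The four reaction energies are electronic energies, computed at B3LYP-D3(BJ)/def2-SVP; right-hand side less left-hand side, taken between the reactant and the product, each at its lowest located minimum: that is either member's reaction energy; lower means further towards the negative; at 1.0 kcal/mol or less apart, two reaction energies are too close to call; the four numbers rest on the structures optimised in the gas phase.

For the reaction energy in the gas phase the calculation returns 13.2 kcal/mol for the 3,5-difluorophenyl member and 9.6 kcal/mol for the isopropoxy member: a difference of 3.6 kcal/mol, and the isopropoxy member lies lower.

In a conductor-like polarizable continuum model of acetonitrile the 3,5-difluorophenyl member shows a reaction energy of 11.7 kcal/mol, the isopropoxy member one of 6.6 kcal/mol; the isopropoxy member's reaction energy is the lower of the two, by 5.1 kcal/mol.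

On paper, the isopropoxy member's reaction forwards and the 3,5-difluorophenyl member's backwards add up to an exchange, whose energy is the isopropoxy member's reaction energy less the 3,5-difluorophenyl member's.

As the medium changes, the 3,5-difluorophenyl member's reaction energy shifts by -1.5 kcal/mol, the isopropoxy member's by -3.0 kcal/mol; that takes the difference from -3.6 kcal/mol to -5.1 kcal/mol: a change of 1.5 kcal/mol.

From 205 reactions of this class 222 pairs were formed and counted: one reaction energy shifts by 1.5 kcal/mol and a pair's difference by 0.6 kcal/mol (median sizes); in eight pairs out of ten the difference changes by 1.3 kcal/mol at most; a lower member is named in the gas phase in 181 pairs; in the conductor-like model of acetonitrile that member stays lower in 173, gives way in none, and the call is too close in 8; that count includes this pair.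

In the case of one more pair from this class, the difference in the gas phase serves as the estimate in the conductor-like model of acetonitrile, to within 1.3 kcal/mol eight times out of ten; the lower member stays the lower in 173 of 181 pairs that can be ranked; one reaction energy alone shifts by 1.5 kcal/mol in the median, at least double the 0.6 kcal/mol of a difference; the 1.3 kcal/mol reflects how the differences scatter, not how accurate the continuum model is.

This pair: a change of 1.5 kcal/mol in the difference, outside the 1.3 kcal/mol that covers eight pairs in ten; the ranking is the same both times: the isopropoxy member lies lower in the gas phase and in the conductor-like model of acetonitrile.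

How often such an estimate holds was counted on some computed cases of the class; for further cases it may hold less often.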